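In `COc1cccc([C:3]2=[CH:8][C:5](=O)[C@H:9]2OC)c1` the groups on the reacting atoms can be read straight from the drawing. The ring as drawn has four members, all of them carbon. C9 carries a methoxy group and one hydrogen, and it is the only stereocentre of the ring. Beside it stands C5, the carbonyl carbon, and C5 is joined to C8, which carries one hydrogen. The remaining ring atom, C3, bears an aryl group with a methoxy substituent at the meta position; it is double-bonded to C8 and single-bonded to C9.

Opening this ring asks for the same bond changes on both paths. C5-C9 breaks. C5-C8 rises to a double bond, which gives a ketene with the carbonyl oxygen on C5. C3-C9 rises to a double bond. C8-C3 drops to a single bond. The new alkene has the aryl group and the ketene chain on C3, and the methoxy group and a hydrogen on C9. The bonds being alike, the two paths go by the geometry of that alkene: the E-alkene path is `COc1cccc([C:3]2=[CH:8][C:5](=O)[C@H:9]2OC)c1>>COc1cccc(/[C:3]([CH:8]=[C:5]=O)=[CH:9]/OC)c1`, and the Z-alkene path is `COc1cccc([C:3]2=[CH:8][C:5](=O)[C@H:9]2OC)c1>>COc1cccc(/[C:3]([CH:8]=[C:5]=O)=[CH:9]\OC)c1`.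

The forecaster pictured the two paths as the two senses of a conrotatory twist at C9. It reasoned that the methoxy group on C9 would be the decisive factor. The forecaster argued that a lone-pair donor on a rotating terminus should prefer to turn outward, on the mistaken ground that its filled oxygen orbital would then mix favourably with the developing carbon-carbon bonding orbital; the favourable mixing is in fact with the empty σ* orbital of the breaking bond. Outward rotation would place the methoxy group on the side of the aryl group and give the Z-alkene. Inward rotation toward C8 would give the E-alkene, and in the forecaster's picture it should force the lone pair into a repulsive overlap with that same filled bonding orbital (really the σ orbital of the breaking bond). The forecaster judged that the aryl group on C3 would trim this preference only slightly. The forecaster expected that the Z-alkene path would have the lower barrier, and it guessed a size for the gap between the two.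

For all that comes, barriers are counted from the reactant at its lowest located minimum; unless something else is named they are given in electronic energy, in the gas phase, at ωB97M-V/def2-TZVP//B3LYP-D3(BJ)/def2-SVP. The blind forecast that the Z-alkene path would have the lower barrier holds: the barrier in electronic energy above the reactant at its lowest located minimum at ωB97M-V/def2-TZVP//B3LYP-D3(BJ)/def2-SVP in the gas phase on the Z-alkene path, 26.2 kcal/mol, is lower than that on the E-alkene path, 37.7 kcal/mol. As to the size of the gap, the blind forecast of 7.0 kcal/mol for the gap by which the Z-alkene path would lie below the other, both barriers taken in electronic energy above the reactant at its lowest located minimum at ωB97M-V/def2-TZVP//B3LYP-D3(BJ)/def2-SVP in the gas phase, came out 4.5 kcal/mol too small.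

The Z-alkene path is favoured over the E-alkene path, of the paths computed. In the calculation, the barrier in electronic energy above the reactant at its lowest located minimum at ωB97M-V/def2-TZVP//B3LYP-D3(BJ)/def2-SVP in the gas phase of the E-alkene path lies 11.5 kcal/mol above that of the Z-alkene path.

What distinguishes the two transition states beyond their energies? The ring bond that opens is the place to look. Bond orders are Wiberg bond orders in the IAO basis, at B3LYP-D3(BJ)/def2-SVP. On this measure, the share of its change in bond order that C5-C9 has made at the Z-alkene transition state, 57%, and that at the E-alkene transition state, 57%, are about the same. The transition state is central in both paths.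

Turning from the saddle points to the products, the reaction energy in electronic energy between the separate, relaxed molecules of the two sides at ωB97M-V/def2-TZVP//B3LYP-D3(BJ)/def2-SVP in the gas phase on the Z-alkene path, 2.2 kcal/mol, is higher than that on the E-alkene path, -0.7 kcal/mol. The geometry optimisations carry energies of their own, and the barrier in electronic energy above the reactant at its lowest located minimum at B3LYP-D3(BJ)/def2-SVP in the gas phase on the E-alkene path, 33.7 kcal/mol, is higher than that on the Z-alkene path, 22.7 kcal/mol.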